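`[H]/[N:8]=[C:1](C)/[CH:2]=[CH:4]/N`

Which bonds have to be made and broken among C1, C2, C4 and N8? Read the drawing: `[H]/[N:8]=[C:1](C)/[CH:2]=[CH:4]/N>>C[C:1]1=[CH:2][C@H:4](N)[NH:8]1`. A carbon-nitrogen bond forms, a carbon-carbon single bond becomes a double bond, a carbon-carbon double bond becomes a single bond and a carbon-nitrogen double bond becomes a single bond: this pattern the step shares with the other members of its class, steps that start from one molecule, all from a public data set, all recomputed at one level. Membership goes by the changing bonds and by which of them share an atom, not by what else the molecule bears; the largest member has 9 non-hydrogen atoms.

What are you looking at? One open chain, with N8, C1, C2 and C4 in a row: a double bond C1-N8, a single bond C1-C2 and a double bond C2-C4. N8 stands at one end of that row and bears one hydrogen. C1 bears a methyl group, C2 one hydrogen, and C4, at the other end, one hydrogen and an amino group. Does any bond break outright? None on this drawing: one bond forms and three change their order. Which one forms? C4-N8, a new bond that joins the two ends of the row. C1-N8 drops to a single bond, C2-C4 drops to a single bond, and C1-C2 rises to a double bond. What is new in the product? A ring through N8, C1, C2 and C4. C4 now bears N8, C2, its hydrogen and the amino group, and it is drawn as a stereocentre with a set configuration. N8, a ring nitrogen, bears C1, C4 and its hydrogen.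

The two barriers are taken from the minimum at the reactant end of the path; one level serves throughout, B3LYP-D3(BJ)/def2-SVP in the gas phase, for geometries and harmonic frequencies too; in this class one molecule passes through the saddle point. A barrier with zero-point energy is the electronic barrier plus the change in the energy that vibrations retain at absolute zero. This step has an electronic barrier of 36.1 kcal/mol; with zero-point energy it stands at 35.4 kcal/mol: a correction of -0.7 kcal/mol. In the 212 steps counted for this class the median correction is -1.3 kcal/mol, four in five from -2.0 kcal/mol to -0.8 kcal/mol; this step's correction lies over that range. A margin of 0.7 kcal/mol around the electronic barrier less 1.3 kcal/mol took in at least four in five of these steps: keep it for a further step. Tried on this step: 36.1 kcal/mol with 1.3 kcal/mol taken off comes to 34.8 kcal/mol; the calculation gives 35.4 kcal/mol: 0.6 kcal/mol off, inside the margin; the margin is the greater distance from the median to an end of the range, so a step past the end nearer the median may still fall inside it.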